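Which bonds have to be made in `C/[N:9]=[C:3](\c1cccc(C#N)c1)[N:5]=[N+:7]=[N-:8]>>C[n:9]1[c:3](-c2cccc(C#N)c2)[n:5][n:7][n:8]1`, and which have to change? Start with N9-N8: this new bond forms between N9, the imine nitrogen, and N8, the terminal nitrogen of the azide group. As drawn, from left to right, this step is an azide-tetrazole ring closure.

Now take the reactant by itself, `C/[N:9]=[C:3](/[N:5]=[N+:7]=[N-:8])c1cccc(C#N)c1`. Follow its chain with your finger: N9, C3, N5, N7, N8. You count five atoms, and the two ends of that chain, N9 and N8, are the pair that join, so a ring closes. The product is `Cn1nnnc1-c1cccc(C#N)c1`. It has a five-membered ring of four nitrogens and one carbon.

What happens to the bonds inside the chain? C3-N5 is drawn as a single bond in the reactant. Write the product's ring with localised bonds, and C3-N5 rises to a double bond, while N9-C3 and N5-N7, drawn double in the reactant, each drop to a single bond. And N7-N8? You see it double in the azide group as drawn and double again in that localised ring, so the drawings alone give you no change there. Does any connection break outright? No: every connection of the reactant stays in the product, and N9-N8 is added to them.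

What does this step carry at its reacting atoms? N9 bears a methyl group, and it keeps that group in the ring. C3 has three neighbours in the reactant: N9, N5 and a benzene ring. That benzene ring stays on C3 in the product, where C3 stands between N9 and N5. The ring also bears a cyano group in the meta position relative to C3, and you will find that group drawn the same on both sides. N5 stands between C3 and N7 and bears no further group. In the reactant, N7 carries a formal positive charge and N8 a formal negative one; the product as drawn carries neither.

So you know the bonds. Now ask: how far along its path does the saddle point of this step lie, and where does that stand among the steps of its class?

How far a bond has come means the share that it has made of its change in Wiberg bond order between the path's two ends; energies are electronic, at B3LYP-D3(BJ)/def2-SVP, in the gas phase, counted from the minimum at the reactant end of the path. 13.1 kcal/mol up to the saddle point, -17.7 kcal/mol from end to end of the path. The saddle point in numbers: N9-N8 2.19 Å (bond order 0.32). The 382 steps of its class, computed alike, have a median of 36% for how far the forming bond has come at the saddle point, and eight of ten lie between 23% and 39%; here it is 23%: this step lies at the lower edge of that span, within a point of its end. Halved at the median of their reaction energies, +0.9 kcal/mol, these steps show a median of 25% at the saddle points of the half with the lower reaction energies and of 38% in the other half: in this class the bonds have come less far at the saddle points of the steps with the lower reaction energies; this step is of the half with the lower reaction energies. Three classes, computed alike and ordered by their median reaction energies, each with that median and, behind it, the median of how far the bonds have come at its saddle points: a 1,3-dipolar cycloaddition of a diazo compound to an alkyne, 233 steps: -44.0 kcal/mol, 27%; a rearrangement of an isocyanide to a nitrile, 195 steps: -19.3 kcal/mol, 61%; this step's class, 382 steps: +0.9 kcal/mol, 36%. A next step of this step's class has 13 points to allow for around the class's median: eight of ten or more of its steps keep within that; less far the lower that next step's reaction energy. At the more reliable ωB97M-V/def2-TZVP the median reaction energy for this step's class would be about -5 kcal/mol in place of +0.9 kcal/mol, so over half of the steps counted for it are downhill, not uphill.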